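The groups on the reacting atoms can be read off the drawn reaction, `C/[C:1](C1OCCO1)=[S+:8]\[O-:9].FC(F)[C:6]#[CH:5]>>C[C@@:1]1(C2OCCO2)[S:8][O:9][CH:5]=[C:6]1C(F)F`. In the sulfur-containing partner, C1 carries a methyl group and a dioxolane ring, attached through the ring carbon that stands between the two ring oxygens. C1 is also double-bonded to S8, which bears a formal positive charge and is singly bonded to O9, which bears a formal negative charge. The chain C1, S8, O9 thus has carbon at one end, oxygen at the other and sulfur in the middle. The other partner is a terminal alkyne: C5 bears the hydrogen, and C6 bears the difluoromethyl group. The triple bond between C5 and C6 offers two carbon ends to the two ends of the chain, and the product shows which goes where. C1 is joined to C6, the carbon with the difluoromethyl group, and O9 is joined to C5, the carbon with the hydrogen. The drawn product therefore contains a five-membered ring running C1, S8, O9, C5, C6 and back to C1, with a double bond between C5 and C6. It carries no formal charges. C1 now has four different groups: the methyl group, the dioxolane ring, S8 and C6. It is a stereocentre, drawn with one configuration. The methyl group, the dioxolane ring and the difluoromethyl group are carried through unchanged. Both new bonds form in the same step, and at the saddle point the reacting atoms form a ring of five atoms. Each number in a solvent rests on single points at the gas-phase geometries, in electronic energy at B3LYP-D3(BJ)/def2-SVP, and is set against the gas phase; the barrier is counted from the complex of the two partners; up to 0.5 kcal/mol counts as about the same. For this step the calculation finds a barrier of 20.0 kcal/mol in the gas phase. In the conductor-like model acetonitrile raises the barrier by 1.1 kcal/mol and toluene raises it by 0.6 kcal/mol. In SMD acetonitrile raises the barrier by 0.7 kcal/mol and toluene raises it by 0.4 kcal/mol: the second counts as about the same as in the gas phase. Which of the two continuum models is used, the conductor-like one or SMD, moves the barrier by no more than 0.5 kcal/mol for either solvent. By charge is meant the IAO charge. The labelled atoms are C1, S8 and O9 of the sulfur-containing partner and C5 and C6 of the alkyne: C1-C6 and O9-C5 form, C1-S8 drops to a single bond, and C6-C5 drops to a double bond. At the transition state the labelled atoms bear 0.42 e less charge, signs aside, than at the reactant end of the path. Of every 100 steps computed alike whose labelled atoms bear over 0.10 e less charge, signs aside, at the transition state, acetonitrile in the conductor-like model lowers the barrier in 31, leaves it about the same in 36 and raises it in 33: this step is one of the 33 with the higher barrier; in SMD acetonitrile raises this step's barrier. A basis as small as def2-SVP describes oxidised sulfur poorly. This step's gas-phase barrier is better taken from ωB97M-V/def2-TZVP, which on the same geometries gives 27.6 kcal/mol.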